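`C[C:5]1=[CH:7][CH:8]=[C:3](c2ncco2)[CH2:4][S:2](=O)(=O)[CH2:9]1`

Which bonds change when this cyclic sulfone gives up sulfur dioxide, and how high is the barrier of the step? The sulfonyl sulfur S2 carries two oxygens and stands between two methylene carbons, C4 and C9, in the seven-membered ring of the reactant: `C[C:5]1=[CH:7][CH:8]=[C:3](c2ncco2)[CH2:4][S:2](=O)(=O)[CH2:9]1>>C[C:5](/[CH:7]=[CH:8]\[C:3](c1ncco1)=[CH2:4])=[CH2:9].O=[S:2]=O`. The step drawn here, read from left to right, is a cheletropic loss of sulfur dioxide from a 2,7-dihydrothiepine 1,1-dioxide to a hexa-1,3,5-triene whose middle double bond is cis along the chain.

The ring consists of six carbons and the sulfur. C4 is attached to C3, and C3 bears an oxazole ring, joined through the oxazole carbon that lies between its nitrogen and its oxygen. C9 is attached to C5, and C5 bears a methyl group. C7 and C8 each carry one hydrogen and link C5 to C3. The ring holds two carbon-carbon double bonds, C3-C8 and C5-C7, and they are joined through the single bond C7-C8.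

Two bonds break, C4-S2 and C9-S2, and the sulfur with its two oxygens becomes `O=S=O`. In the carbon framework, C3-C4 rises to a double bond and C5-C9 rises to a double bond. C7-C8 also rises to a double bond. C3-C8 drops to a single bond, and C5-C7 drops to a single bond. The triene `[CH2:9]=[C:5](C)/[CH:7]=[CH:8]\[C:3](=[CH2:4])c1ncco1` is an open chain with no sulfur in it, and C4 and C9 are now its two methylene ends, on C3 and C5.

B3LYP-D3(BJ)/def2-SVP, gas phase, for energies, geometries and harmonic frequencies alike; in this class one molecule passes through the saddle point, and both barriers count from the reactant at its lowest located minimum. No vibration is ever at rest; what all of them keep at absolute zero is the zero-point energy, and its change enters the barrier. With zero-point energy the barrier of this step reads 19.6 kcal/mol, in electronic energy 22.3 kcal/mol: they differ by the correction, -2.7 kcal/mol. Among 109 steps of this class the correction runs from -3.0 kcal/mol to -2.5 kcal/mol in four cases of five, with -2.7 kcal/mol as its median; the step told here lies inside that range. A margin of 0.3 kcal/mol around the electronic barrier less 2.7 kcal/mol took in at least four in five of these steps: keep it for a further step. Checked on this step itself: 19.6 kcal/mol from the rule, 19.6 kcal/mol from the calculation, a distance of 0.0 kcal/mol, inside the margin. With the geometries unchanged, a better level, ωB97M-V/def2-TZVP, gives this step an electronic barrier of 38.5 kcal/mol.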